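The step to be read is `CC(=O)c1ccc([C:6]#[N+:8][N-:9]/[CH:4]=[CH:5]/C)cc1>>CC(=O)c1ccc([C:6]2=[N:8][N:9]=[CH:4][C@H:5]2C)cc1`. C6 carries an aryl ring with an acetyl group at its para position. C5 carries a methyl group and a hydrogen, and C4 carries one hydrogen and stands between N9 and C5. N8 bears a formal positive charge and N9 a formal negative one. The step drawn here, read from left to right, is a 1,5-electrocyclisation of an N-vinyl nitrile imine.

The drawing fixes the bookkeeping. C6 and C5, the two ends of the chain, are joined on the right-hand side. The product holds a five-membered ring. C6-C5 is the one new bond drawn. C4-C5 drops to a single bond, and N9-C4 rises to a double bond. C6-N8 is drawn triple on the left and double on the right.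

The structures leave several questions open. How long is the new bond at the saddle point? How far has it come there, and what do the neighbouring bonds look like at that moment? Is the saddle point nearer the open chain or the ring? Does the path pass through an intermediate? Does charge move between the two carbon ends as they approach?

Throughout, the charges are IAO charges and the bond orders are of Wiberg's kind, in the IAO basis, at B3LYP-D3(BJ)/def2-SVP. The optimised saddle point has a single imaginary frequency of 349i cm-1, and it shows C6-C5 measuring 2.41 Å at the transition state. The path ends with C6-C5 measuring 1.51 Å at the product end of the path. The bond order of the new link stands at C6-C5 with a bond order of 0.32 at the transition state, and C6-C5 has made 27% of its change in bond order. Along the carbon side of the chain the calculation has C4-C5 with a bond order of 1.53 and N9-C4 with a bond order of 1.35. Across the nitrogen atoms it has C6-N8 with a bond order of 1.94 and N9-N8 with a bond order of 1.37. This is an early transition state, and the path runs in one stage.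

On the charges, the calculation places 0.05 e on C6 at the reactant end of the path and 0.03 e on C6 at the transition state. At the other terminus of the forming bond it places -0.18 e on C5 at the reactant end of the path and -0.18 e on C5 at the transition state.

How high is the climb to this structure? For the energies, unless something else is named, barriers are counted from the reactant at its lowest located minimum and given in electronic energy, in the gas phase, at ωB97M-V/def2-TZVP//B3LYP-D3(BJ)/def2-SVP. How does the height depend on the method? On the geometries optimised at B3LYP-D3(BJ)/def2-SVP, the saddle point's and those of the minima on both sides, the barrier in electronic energy above the reactant at its lowest located minimum in the gas phase comes to 18.2 kcal/mol at B3LYP-D3(BJ)/def2-SVP, 17.6 kcal/mol at B3LYP/6-31G(d), 18.4 kcal/mol at PBE0-D3(BJ)/def2-SVP, 16.6 kcal/mol at PBE0-D3(BJ)/def2-TZVP and 13.3 kcal/mol at ωB97M-V/def2-TZVP. How does a surrounding continuum move this height? In the calculation, at B3LYP-D3(BJ)/def2-SVP, in electronic energy, the SMD (solvation model based on density) continuum model of acetonitrile in place of the gas phase moves the barrier, counted from the reactant at its lowest located minimum, by 0.8 kcal/mol: the two values count as about the same. Where does the step end? The ring lies at a reaction energy of -49.4 kcal/mol between the reactant and the product, each at its lowest located minimum, in electronic energy at ωB97M-V/def2-TZVP//B3LYP-D3(BJ)/def2-SVP in the gas phase.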